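We begin with what the board gives us: `N#C[C:8](=[CH2:4])[CH-:2][N+:3]#[C:9]C(F)F>>N#C[C:8]1=[CH:2][N:3]=[C:9](C(F)F)[CH2:4]1`. C8 carries the cyano group and is bonded to C2 on one side and, by a double bond, to the methylene end C4 on the other. C2 holds the formal negative charge and is bonded to N3, which holds the formal positive charge. N3 is triply bonded to C9, and C9 carries the difluoromethyl group. So the chain runs C4, C8, C2, N3, C9, and its two end carbons are the ones that have to meet. On the right of the arrow the product holds a five-membered ring and no formal charges. The drawing has one new bond: C9-C4 forms. C8-C4 drops to a single bond, C2-C8 rises to a double bond, and C9-N3 goes from triple to double.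

The step drawn here, read from left to right, is a 1,5-electrocyclisation of a C-vinyl nitrile ylide.

What does this closure cost? How high is the saddle point between these two structures, and what becomes of that figure when we change the kind of energy we quote, the method or the medium?

For what comes next we take the setting, unless another is named: electronic energy, ωB97M-V/def2-TZVP//B3LYP-D3(BJ)/def2-SVP, the gas phase, with a barrier measured from the reactant at its lowest located minimum. The saddle point stands at a 10.7 kcal/mol barrier at ωB97M-V/def2-TZVP//B3LYP-D3(BJ)/def2-SVP in the gas phase, in electronic energy, above the reactant at its lowest located minimum. With zero-point energy we have a 10.4 kcal/mol barrier at ωB97M-V/def2-TZVP//B3LYP-D3(BJ)/def2-SVP in the gas phase, in electronic energy with zero-point energy, above the reactant at its lowest located minimum. As enthalpy, the same saddle point comes to a 9.8 kcal/mol barrier at ωB97M-V/def2-TZVP//B3LYP-D3(BJ)/def2-SVP in the gas phase, in enthalpy, above the reactant at its lowest located minimum. The harmonic free energy gives an 11.6 kcal/mol barrier at ωB97M-V/def2-TZVP//B3LYP-D3(BJ)/def2-SVP in the gas phase, in free energy (harmonic, 1 atm), above the reactant at its lowest located minimum. Treating the low modes separately brings us to an 11.1 kcal/mol barrier at ωB97M-V/def2-TZVP//B3LYP-D3(BJ)/def2-SVP in the gas phase, in free energy (low modes after Grimme, 1 atm), above the reactant at its lowest located minimum.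

For a dissolved species the standard state is the reference concentration at which its free energy is quoted, by convention unit molarity. Changing the standard state brings us to an 11.6 kcal/mol barrier at ωB97M-V/def2-TZVP//B3LYP-D3(BJ)/def2-SVP in the gas phase, in free energy (harmonic, 1 M), above the reactant at its lowest located minimum. The low-mode treatment on that footing comes to an 11.1 kcal/mol barrier at ωB97M-V/def2-TZVP//B3LYP-D3(BJ)/def2-SVP in the gas phase, in free energy (low modes after Grimme, 1 M), above the reactant at its lowest located minimum.

Now we hold the geometries and change the method. One set of structures, the saddle point and the minima on both sides as optimised at B3LYP-D3(BJ)/def2-SVP, gives a barrier in electronic energy above the reactant at its lowest located minimum in the gas phase of 12.5 kcal/mol at B3LYP-D3(BJ)/def2-SVP, 12.3 kcal/mol at M06-2X/6-31G(d), 12.1 kcal/mol at PBE0-D3(BJ)/def2-SVP, 12.1 kcal/mol at PBE0-D3(BJ)/def2-TZVP and 10.7 kcal/mol at ωB97M-V/def2-TZVP. We then set each method against the one that made the geometries. In turn, set against B3LYP-D3(BJ)/def2-SVP, M06-2X/6-31G(d)//B3LYP-D3(BJ)/def2-SVP moves the barrier, counted from the reactant at its lowest located minimum, by 0.2 kcal/mol: the two values count as about the same; both barriers are in electronic energy in the gas phase. Next, set against B3LYP-D3(BJ)/def2-SVP, PBE0-D3(BJ)/def2-SVP//B3LYP-D3(BJ)/def2-SVP moves the barrier, counted from the reactant at its lowest located minimum, by 0.4 kcal/mol: the two values count as about the same; both barriers are in electronic energy in the gas phase. And set against B3LYP-D3(BJ)/def2-SVP, PBE0-D3(BJ)/def2-TZVP//B3LYP-D3(BJ)/def2-SVP moves the barrier, counted from the reactant at its lowest located minimum, by 0.4 kcal/mol: the two values count as about the same; both barriers are in electronic energy in the gas phase.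

That leaves the medium. What does a continuum around the molecule do to the barrier? With the first solvent, at B3LYP-D3(BJ)/def2-SVP, in electronic energy, a conductor-like polarizable continuum model of acetonitrile in place of the gas phase moves the barrier, counted from the reactant at its lowest located minimum, by 0.5 kcal/mol: the two values count as about the same. Changing the model for that solvent, at B3LYP-D3(BJ)/def2-SVP, in electronic energy, the SMD (solvation model based on density) continuum model of acetonitrile in place of the gas phase moves the barrier, counted from the reactant at its lowest located minimum, by 0.7 kcal/mol: the two values count as about the same. Turning to the second solvent, at B3LYP-D3(BJ)/def2-SVP, in electronic energy, a conductor-like polarizable continuum model of toluene in place of the gas phase moves the barrier, counted from the reactant at its lowest located minimum, by 0.2 kcal/mol: the two values count as about the same. Changing the model once more, at B3LYP-D3(BJ)/def2-SVP, in electronic energy, the SMD (solvation model based on density) continuum model of toluene in place of the gas phase moves the barrier, counted from the reactant at its lowest located minimum, by 0.6 kcal/mol: the two values count as about the same.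

Where does the closure lead? The step shows a -47.2 kcal/mol reaction energy at B3LYP-D3(BJ)/def2-SVP in the gas phase, in electronic energy, between the minima at the two ends of the path. It carries a -54.1 kcal/mol reaction energy at ωB97M-V/def2-TZVP//B3LYP-D3(BJ)/def2-SVP in the gas phase, in electronic energy, between the minima at the two ends of the path.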